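Three bonds have to be made or broken in `CCC[CH2:9][C@H:8](C)[O:6][C:4](SC)=[S:2]>>CCC/[CH:9]=[CH:8]\C.CS[C:4](=[O:6])[SH:2]`: H9-S2 forms, H9-C9 breaks and C8-O6 breaks. Read the labels along the chain and you can see where each atom goes. H9 is bonded to C9, and C9 is bonded to C8. C8 carries O6, O6 is joined to C4, and C4 is double-bonded to S2. H9 therefore leaves one end of that chain and arrives at the other end. What becomes of the rest? C9-C8 rises to a double bond, and that gives you `C/[CH:8]=[CH:9]\CCC`. O6-C4 rises to a double bond and C4-S2 drops to a single bond, and that gives you `CS[C:4](=[O:6])[SH:2]`, with the former H9 now on S2. As drawn, from left to right, this step is a Chugaev elimination.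

At the saddle point of this step, the reacting atoms H9, S2, C4, O6, C8 and C9 form a ring of six atoms. That saddle point and the minima on both sides were optimised at B3LYP-D3(BJ)/def2-SVP, and every other level you meet here is a single point on those geometries. Two questions are open. How high is the barrier at each level? And how far does each number stand from the one at the geometry's own level?

The setting, unless another is named: electronic energy, B3LYP-D3(BJ)/def2-SVP, the gas phase, with a barrier measured from the reactant at its lowest located minimum. Where do you start? With the level of the geometry, where the calculation gives a barrier of 32.1 kcal/mol above the reactant at its lowest located minimum, in electronic energy at B3LYP-D3(BJ)/def2-SVP in the gas phase. What do the single points give? The one you take next yields a barrier of 31.6 kcal/mol above the reactant at its lowest located minimum, in electronic energy at B3LYP/def2-SVP//B3LYP-D3(BJ)/def2-SVP in the gas phase. A second single point brings a barrier of 34.9 kcal/mol above the reactant at its lowest located minimum, in electronic energy at PBE0-D3(BJ)/def2-SVP//B3LYP-D3(BJ)/def2-SVP in the gas phase. The third comes to a barrier of 39.2 kcal/mol above the reactant at its lowest located minimum, in electronic energy at M06-2X/def2-TZVP//B3LYP-D3(BJ)/def2-SVP in the gas phase.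

Now look at the two ends of the step. What separates the molecules on the left from those on the right? For the level of the geometry, you find a reaction energy of 13.0 kcal/mol between the separate, relaxed molecules of the two sides, in electronic energy at B3LYP-D3(BJ)/def2-SVP in the gas phase. The single points, in the same sequence, begin with a reaction energy of 6.3 kcal/mol between the separate, relaxed molecules of the two sides, in electronic energy at B3LYP/def2-SVP//B3LYP-D3(BJ)/def2-SVP in the gas phase. Next stands a reaction energy of 16.8 kcal/mol between the separate, relaxed molecules of the two sides, in electronic energy at PBE0-D3(BJ)/def2-SVP//B3LYP-D3(BJ)/def2-SVP in the gas phase. The third single point gives a reaction energy of 12.1 kcal/mol between the separate, relaxed molecules of the two sides, in electronic energy at M06-2X/def2-TZVP//B3LYP-D3(BJ)/def2-SVP in the gas phase.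

Back to the barrier, then, and to the distance between the levels. Take the dispersion term on its own. At B3LYP-D3(BJ)/def2-SVP, in electronic energy, the D3(BJ) dispersion term moves the barrier, counted from the reactant at its lowest located minimum, by 0.5 kcal/mol: the two values count as about the same. What about the next level? Here, with B3LYP-D3(BJ)/def2-SVP as the reference, PBE0-D3(BJ)/def2-SVP//B3LYP-D3(BJ)/def2-SVP gives a barrier, counted from the reactant at its lowest located minimum, that is 2.8 kcal/mol higher, in electronic energy in the gas phase. And the remaining one? For that, with B3LYP-D3(BJ)/def2-SVP as the reference, M06-2X/def2-TZVP//B3LYP-D3(BJ)/def2-SVP gives a barrier, counted from the reactant at its lowest located minimum, that is 7.1 kcal/mol higher, in electronic energy in the gas phase.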